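Let us start with what is on the board. We have `Br/[CH:1]=[CH:2]/[CH:4]=[CH2:3]`, with a bromine on C1 and a bare methylene end at C3. Beside it stands `COc1ccccc1[CH:5]=[O:7]`: the aldehyde carbon C5 carries a benzene ring, a methoxy group sits on the ring carbon next to that attachment point, and O7 is the carbonyl oxygen. The whole step reads `Br/[CH:1]=[CH:2]/[CH:4]=[CH2:3].COc1ccccc1[CH:5]=[O:7]>>COc1ccccc1[C@@H:5]1[C@H:1](Br)[CH:2]=[CH:4][CH2:3][O:7]1`.

The step drawn here, read from left to right, is a hetero-Diels-Alder reaction of a diene with a heterodienophile.

From the drawing, C1-C5 and C3-O7 form, and a ring of six atoms closes. C1-C2, C4-C3 and C5-O7 each drop to a single bond, while C2-C4 rises to a double bond.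

What should all this cost us? The forecaster reasoned that aldehydes are weak partners when no Lewis acid is present. It expected the bromine on C1 to do little for the diene. A barrier typical of an aldehyde reacting with no catalyst would follow. For the energy of the step, the forecaster reasoned that trading two pi bonds for two sigma bonds should pay. It also thought that the strong carbonyl pi bond and its lost conjugation with the ring would take back part of that gain. The forecaster judged that a new carbon-oxygen bond would bring less than a new carbon-carbon bond. It expected a release of energy that would stay under that of the all-carbon version of this reaction.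

Before we write any energy down, we fix the convention: the level is ωB97M-V/def2-TZVP//B3LYP-D3(BJ)/def2-SVP in the gas phase, the energies are given in electronic energy and a barrier is counted from the separated molecules, unless something else is named. The calculation gives the saddle point a 25.7 kcal/mol barrier at ωB97M-V/def2-TZVP//B3LYP-D3(BJ)/def2-SVP in the gas phase, in electronic energy, above the separated molecules. The blind forecast of 29.0 kcal/mol for the barrier in electronic energy above the separated molecules at ωB97M-V/def2-TZVP//B3LYP-D3(BJ)/def2-SVP in the gas phase turned out 3.3 kcal/mol too high.

Now we walk through the kinds of energy. Zero-point energy is the vibrational energy a molecule retains even in its lowest state. With it we reach a 27.4 kcal/mol barrier at ωB97M-V/def2-TZVP//B3LYP-D3(BJ)/def2-SVP in the gas phase, in electronic energy with zero-point energy, above the separated molecules. Enthalpy comes next, with a 26.5 kcal/mol barrier at ωB97M-V/def2-TZVP//B3LYP-D3(BJ)/def2-SVP in the gas phase, in enthalpy, above the separated molecules. The first free energy on our list is a 40.9 kcal/mol barrier at ωB97M-V/def2-TZVP//B3LYP-D3(BJ)/def2-SVP in the gas phase, in free energy (harmonic, 1 atm), above the separated molecules. A new treatment of the low modes gives a 42.0 kcal/mol barrier at ωB97M-V/def2-TZVP//B3LYP-D3(BJ)/def2-SVP in the gas phase, in free energy (low modes after Grimme, 1 atm), above the separated molecules. We then switch the standard state and write a 39.0 kcal/mol barrier at ωB97M-V/def2-TZVP//B3LYP-D3(BJ)/def2-SVP in the gas phase, in free energy (harmonic, 1 M), above the separated molecules beside a 40.1 kcal/mol barrier at ωB97M-V/def2-TZVP//B3LYP-D3(BJ)/def2-SVP in the gas phase, in free energy (low modes after Grimme, 1 M), above the separated molecules.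

Now we hold the geometries still and vary the method. Keeping the structures of the saddle point and of the minima on both sides as B3LYP-D3(BJ)/def2-SVP gave them, the barrier in electronic energy above the separated molecules in the gas phase is 20.2 kcal/mol at B3LYP-D3(BJ)/def2-SVP, 20.1 kcal/mol at B3LYP-D3(BJ)/6-31G(d), 24.4 kcal/mol at ωB97X-D/def2-SVP, 28.2 kcal/mol at ωB97X-D/def2-TZVP and 25.7 kcal/mol at ωB97M-V/def2-TZVP. We take the changes one at a time. To begin, in electronic energy in the gas phase, the change from B3LYP-D3(BJ)/def2-SVP to B3LYP-D3(BJ)/6-31G(d)//B3LYP-D3(BJ)/def2-SVP moves the barrier, counted from the separated molecules, by 0.1 kcal/mol: the two values count as about the same. Next, in electronic energy in the gas phase, the change from B3LYP-D3(BJ)/def2-SVP to ωB97X-D/def2-SVP//B3LYP-D3(BJ)/def2-SVP raises the barrier, counted from the separated molecules, by 4.2 kcal/mol. Then, in electronic energy in the gas phase, the change from B3LYP-D3(BJ)/def2-SVP to ωB97X-D/def2-TZVP//B3LYP-D3(BJ)/def2-SVP raises the barrier, counted from the separated molecules, by 8.0 kcal/mol.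

Where does the step lead? It has a reaction energy of -18.4 kcal/mol at ωB97M-V/def2-TZVP//B3LYP-D3(BJ)/def2-SVP in the gas phase, in electronic energy, between the minima at the two ends of the path. The geometry's own level gives a reaction energy of -14.2 kcal/mol at B3LYP-D3(BJ)/def2-SVP in the gas phase, in electronic energy, between the minima at the two ends of the path. The separate molecules show a reaction energy of -26.6 kcal/mol at ωB97M-V/def2-TZVP//B3LYP-D3(BJ)/def2-SVP in the gas phase, in electronic energy, between the separate, relaxed molecules of the two sides. The blind forecast of -16.0 kcal/mol for the reaction energy in electronic energy between the separate, relaxed molecules of the two sides at ωB97M-V/def2-TZVP//B3LYP-D3(BJ)/def2-SVP in the gas phase turned out 10.6 kcal/mol too high.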